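`C[C:2](=[O:3])[O:7][CH2:8][CH2:9]c1ccco1`

Which bonds have to be made and broken between H9, O3, C9, C8 and O7 in `C[C:2](=[O:3])[O:7][CH2:8][CH2:9]c1ccco1>>C[C:2]([OH:3])=[O:7].c1coc([CH:9]=[CH2:8])c1`?

As drawn, from left to right, this step is an ester pyrolysis (syn elimination of an acid from a carboxylic or carbonic ester).

What stands on each side? On the left is one molecule, `C[C:2](=[O:3])[O:7][CH2:8][CH2:9]c1ccco1`, the acetate ester of an alcohol whose two-carbon chain carries a furan ring. C2 is its carbonyl carbon, O3 its carbonyl oxygen, and O7 the single-bonded ester oxygen. On the right are two molecules: acetic acid, `CC(=O)O`, and a furan ring bearing a vinyl group, `C=Cc1ccco1`.

Which bonds are gone and which are new? H9 leaves C9 and ends on O3: H9-C9 breaks and H9-O3 forms. C8-O7 breaks as well, which parts the carbon chain from the acetate oxygen. At the transition state the reacting atoms H9, O3, C2, O7, C8 and C9 form a ring of six atoms.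

What becomes of the bonds between the other reacting atoms? C9-C8 rises to a double bond. O7-C2 rises to a double bond, and C2-O3 drops to a single bond.

What sits at the reacting atoms? In the ester, C8 and C9 are both methylene carbons, and H9 is one of the two hydrogens on C9. The furan ring sits on C9, joined through the ring carbon next to the ring oxygen. A methyl group sits on C2. In the vinyl group, C8 is the terminal methylene.

Energies, geometries and harmonic frequencies alike come from B3LYP-D3(BJ)/def2-SVP, gas phase; the two reaction energies told here are taken between the separate, relaxed molecules of the two sides, as the product side's energy less the reactant side's; the class is one in which one molecule becomes two. The electronic reaction energy of this step, 16.2 kcal/mol, becomes 13.2 kcal/mol with zero-point energy: the correction amounts to -3.0 kcal/mol. Zero-point energy is what vibrations hold even at absolute zero; where one molecule splits, some of its vibrations turn into translation and rotation of the two parts, which takes from the product side's zero-point energy. Over all 8,144 computed steps in which one molecule becomes two, whatever their class, none larger than 24 non-hydrogen atoms, the median of the corrections is -3.8 kcal/mol and four in five fall between -5.0 kcal/mol and -2.4 kcal/mol; for any such step of a class not counted here: take 3.8 kcal/mol off its electronic reaction energy; margin 1.4 kcal/mol. Among 226 counted steps of this class the median correction is -3.0 kcal/mol; -3.5 kcal/mol to -2.4 kcal/mol holds four in five; the step told here stands inside that range. Knowing the class sharpens the estimate: take 3.0 kcal/mol off the electronic reaction energy of a further step to reach the one with zero-point energy, margin 0.6 kcal/mol, as far as that range reaches from the median; the margins told here describe the correction's spread, not the reaction energy's accuracy. For this step the count of molecules alone leads to 12.4 kcal/mol, the calculation to 13.2 kcal/mol: a gap of 0.8 kcal/mol, inside the count's margin of 1.4 kcal/mol. With the class's median, 16.2 kcal/mol less 3.0 kcal/mol, the estimate for this step, 13.2 kcal/mol, meets the computed value to the tenth; on this step the class's rule is the closer of the two.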